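I start with the groups around the metal. `[Rh+2:4]<-1<-2<-3<-4(<-[c-]5(C)[c]1([c]2(C)[c]4([c]53C)C)C)([O:3]C(=[O:5])C(C)(C)C)<-[n:7]1c(c(CC)c(=O)[nH]c1-c1c(OCCC)ccc([NH:2]C(=O)CC)[cH:1]1)CC>>[Rh+2:4]<-1<-2<-3<-4<-5(<-[O:3]=C([OH:5])C(C)(C)C)([c:1]6c(-c7[n:7]5c(CC)c(c([nH]7)=O)CC)c(ccc6[NH:2]C(CC)=O)OCCC)<-[c]5(C)[c]4([c-]3([c]2([c]51C)C)C)C` In the starting complex Rh4 holds pentamethylcyclopentadienyl and pivalate. N7 of the pyrimidinone ring sits on Rh4 as well, and an aryl ring hangs on the carbon next to N7. The energies and geometries were computed with a neural network potential named OrbMol v2. Now I read the aryl ring. C1 lies between the carbon carrying the heterocycle and the carbon carrying the amide nitrogen. An arrow in the drawing marks a ligand atom that lends electrons to the metal, and neighbouring carbons with arrows are held side-on as one unit. At the start C1 is within reach of Rh4, a contact that is not drawn. The start is the form with one carboxylate arm free, and the cost of reaching it from the chelate is left out. By the drawing, Rh4-C1 and H1-O5 form, and C1-H1 breaks. In kind, the step is a metalation of an aromatic carbon by rhodium, with the proton passed to a bound carboxylate. O5 sits on the same carboxylate carbon as O3. This is a single step of the cycle, from a complex treated as already formed.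

The forecaster saw the drawing, the kind of step and a note on the starting form, and no number. It took the centre for a cationic half-sandwich rhodium held by N7 and by pivalate through O3, with O5 free to swing toward H1 in a cyclic concerted deprotonation. It reasoned that the electron-rich ring and the basic carboxylate favoured this path, and that the positive charge acidified C1-H1 once C1 touched the metal. The contact already present at the start had paid part of the approach, which pointed to a modest barrier. Against that it weighed the crowding at C1, the amide that had to twist away from the ring on the metal, a possible hydrogen bond from H2 to the carboxylate, and the aryl twist needed to close the metallacycle, and it settled slightly above the easiest cases. For the end it set a strong rhodium-aryl bond against neutral pivalic acid held through O3, a weaker donor than the carboxylate, judged that these nearly cancelled, and chose slightly downhill. At the transition state it pictured the metal-carbon bond nearly formed and the hydrogen roughly midway.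

Now the calculation. OrbMol v2 imitates ωB97M-V/def2-TZVPD; a small network taught at that level on similar steps corrected the electronic energies. The complex is a cation with one charge, computed without a counterion. Values are gas-phase electronic energy, counted from the starting minimum. The path takes a climb of 12.2 kcal/mol to the saddle point. The barrier is that of one initial conformer. For the barrier the forecast was 14.0 kcal/mol, 1.8 kcal/mol too high. The step ends 1.3 kcal/mol below its start. The guess of -1.5 kcal/mol for the end minus the start turned out 0.2 kcal/mol too low. Zero-point energy is not part of the electronic energies, and a hydrogen moves in this step.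

How far has the metal come? Rh4-C1 is 2.22 Å at the saddle, against 2.58 Å at the start and 2.04 Å at the end. For Rh4-C1 in the transition state the guess came to 2.19 Å, 0.03 Å too short. And the proton? C1-H1 moves from 1.09 Å at the start to 1.35 Å in the transition structure. The guess for C1-H1 at the transition state, 1.36 Å, proved 0.01 Å too long. At the saddle point H1-O5 is 1.30 Å, at the end 0.98 Å. The angle C1-H1-O5 measures 163° at the saddle. I check the metal's other neighbours. At the start Rh4-O3 is 2.07 Å, at the saddle point 2.11 Å, at the end 2.17 Å. The angle N7-Rh4-C1 is 76° at the saddle and 78° at the end. At the saddle point the angle O3-Rh4-C1 comes to 100°. Where does H2 go? At the saddle point H2···O5 reads 2.3 Å; it is 1.9 Å at the start and 3.3 Å at the end.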